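I start with the drawing and read it atom by atom. `COC(=O)[N-:1][N+:5](C)=[CH2:2].FC(F)(F)C[C:8]#[CH:6]>>COC(=O)[N:1]1[N:5](C)[CH2:2][C:8](CC(F)(F)F)=[CH:6]1`. On the left stands `[CH2:2]=[N+:5](C)[N-:1]C(=O)OC`. N1 carries a formal minus charge and the ester group. N5 carries a formal plus charge and a methyl group. C2 is a bare methylene end, double-bonded to N5. The second molecule is `[CH:6]#[C:8]CC(F)(F)F`. C6 is the terminal alkyne carbon and holds a hydrogen. C8 is the internal alkyne carbon and holds a methylene, and that methylene bears the trifluoromethyl group. Two bonds must form: C2-C8 and N1-C6. C2-N5 drops to a single bond. C8-C6 is drawn triple on the left and double on the right. The product `COC(=O)N1C=C(CC(F)(F)F)CN1C` has a five-membered ring.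

Now the one change. The other member uses `[CH:6]#[C:8]COC(F)(F)F`. An oxygen now stands between the methylene and the three fluorines, and the group is trifluoromethoxy. It sits on the methylene attached to C8. It is on no reacting atom, and it is on no atom that gains a bond.

What should that do? The forecaster reasoned that both groups would draw electrons through the bonds. It expected each group to reach the alkyne only through one saturated carbon. It thought their pull on the triple bond would be nearly equal. It expected the small remaining effects to oppose each other and roughly cancel. The forecaster concluded that the two barriers would come out about the same.

I need energies now. Unless something else is named, barriers are counted from the separated molecules and given in electronic energy, in the gas phase, at ωB97M-V/def2-TZVP//B3LYP-D3(BJ)/def2-SVP. On the two barriers, the blind forecast that the two barriers would come out about the same does not hold: the barrier in electronic energy above the separated molecules at ωB97M-V/def2-TZVP//B3LYP-D3(BJ)/def2-SVP in the gas phase for the trifluoromethyl member, 6.1 kcal/mol, is higher than that for the trifluoromethoxy member, 3.0 kcal/mol. The blind forecast of 0.5 kcal/mol for the gap between the two barriers in electronic energy above the separated molecules at ωB97M-V/def2-TZVP//B3LYP-D3(BJ)/def2-SVP in the gas phase came out 2.6 kcal/mol too small. In the calculation, the barrier in electronic energy above the separated molecules at ωB97M-V/def2-TZVP//B3LYP-D3(BJ)/def2-SVP in the gas phase of the trifluoromethoxy member lies 3.1 kcal/mol below that of the trifluoromethyl member.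

I turn to the two transition states. Bond orders are Wiberg bond orders in the IAO basis and charges are IAO charges, at B3LYP-D3(BJ)/def2-SVP. The changed group hangs on the methylene attached to C8, and I ask about C2-C8, then N1-C6. How do the two bonds stand in each member? C2-C8 and N1-C6 are about equally far along at the transition state of the trifluoromethyl member. N1-C6 and C2-C8 are about equally far along at the transition state of the trifluoromethoxy member. Across the pair, the two members are about the same in the share of its change in bond order that C2-C8 has made, the share of its change in bond order that N1-C6 has made, the charge on C2, the charge on N1 and the charge on C6, all at the transition state. As for the place on the path, the transition state is early in both members.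

One reacting atom remains, the one that holds the methylene bearing the changed group. The trifluoromethyl member shows C8 with a charge of -0.12 e at the transition state of the trifluoromethyl member, and the trifluoromethoxy member shows C8 with a charge of -0.14 e at the transition state of the trifluoromethoxy member.

Where does the step end? The reaction energy in electronic energy between the separate, relaxed molecules of the two sides at ωB97M-V/def2-TZVP//B3LYP-D3(BJ)/def2-SVP in the gas phase for the trifluoromethoxy member, -70.6 kcal/mol, is lower than that for the trifluoromethyl member, -68.3 kcal/mol.

I go back to the barriers once more. The barrier in electronic energy above the separated molecules at B3LYP-D3(BJ)/def2-SVP in the gas phase for the trifluoromethoxy member, -2.7 kcal/mol, is lower than that for the trifluoromethyl member, 0.2 kcal/mol.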